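`COC(=O)[N:6]=[N+:9]=[N-:2].C[C:5]#[C:1]c1ccccn1`

Two bonds have to be made, N6-C5 and N2-C1, and the drawing says which atoms they join: `COC(=O)[N:6]=[N+:9]=[N-:2].C[C:5]#[C:1]c1ccccn1>>COC(=O)[n:6]1[n:9][n:2][c:1](-c2ccccn2)[c:5]1C`. Take nothing on trust; read the labels off. The step drawn here, read from left to right, is a 1,3-dipolar cycloaddition of an azide to an alkyne. In the azide, N6 carries the ester group through its carbonyl carbon, N9 is the middle nitrogen with the formal positive charge, and N2 is the end nitrogen with the formal negative charge. In the alkyne, C5 carries the methyl group and C1 carries the pyridine ring, bonded at the ring carbon next to the ring nitrogen. So N6 is to meet the carbon that bears the methyl group, and N2 the carbon that bears the pyridine ring.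

No bond is drawn as broken. Other bonds deserve a look all the same: N6-N9 and N9-N2 are double bonds in the azide as drawn and ring bonds in the product, and C5-C1 is a triple bond in the alkyne as drawn and a ring bond in the product. The product has a five-membered ring of N6, N9, N2, C1 and C5, with the ester group on N6, the methyl group on C5 and the pyridine ring on C1.

The drawing ends there. What remains open is the height of the barrier and the place of the transition state on the path. A sceptic fixes the terms in advance. By bond order is meant the Wiberg bond order in the IAO basis. What follows is electronic energy at B3LYP-D3(BJ)/def2-SVP in the gas phase, with each barrier counted from the complex of the two partners, wherever nothing else is named.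

Where, then, does the transition state lie? The transition state comes at 29% of the stretch of the path in which the bonds change. And what stands at N6-C5 and N2-C1 there? At 29% of the stretch of the path in which the bonds change, the electronic energy at B3LYP-D3(BJ)/def2-SVP in the gas phase is 25.0 kcal/mol above the complex of the two partners, with N6-C5 at 2.29 Å (bond order 0.21), N2-C1 at 2.20 Å (0.28). How high is that barrier, counted honestly? The step has a barrier that comes to 25.0 kcal/mol above the complex of the two partners, in electronic energy at B3LYP-D3(BJ)/def2-SVP in the gas phase; beside it stands a barrier that comes to 28.1 kcal/mol above the complex of the two partners, in electronic energy at ωB97M-V/def2-TZVP//B3LYP-D3(BJ)/def2-SVP in the gas phase. How far have the bond changes come at that same transition state? Judged by how far the bond changes have come at the transition state, 20% on average (under 40% early, over 60% late), the transition state is early; the per cent of the stretch says where it lies on the way, which is another measure. The path has a single stage.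

Keep an eye on N6 and C5, and on N2 and C1. What do N6-C5 and N2-C1 measure further on? At 75% of the stretch of the path in which the bonds change, the electronic energy at B3LYP-D3(BJ)/def2-SVP in the gas phase is 5.1 kcal/mol below the complex of the two partners, with N6-C5 at 1.84 Å (bond order 0.78), N2-C1 at 1.55 Å (0.99). The path goes on beyond the point at 75% of that stretch: the energy there is still 56.4 kcal/mol above the minimum at the product end of the path. The calculation gives a reaction energy of -61.5 kcal/mol between the minima at the two ends of the path, in electronic energy at B3LYP-D3(BJ)/def2-SVP in the gas phase.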